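`n1([C@@H]2[O:4][C@@H](C(C(=C2)F)=O)C)c2[c:6]([NH:8][C:7](=[O:2])[c:1]3ccccc3)[n:5]cnc2nc1`

C7-N8 is the bond that turns, and your question about this amide starts there. `n1([C@@H]2[O:4][C@@H](C(C(=C2)F)=O)C)c2[c:6]([NH:8][C:7](=[O:2])[c:1]3ccccc3)[n:5]cnc2nc1` The motion is a turn around the bond from carbon to nitrogen of an N-aryl amide. C7 carries O2 and, through C1, a benzene ring. N8 carries H8 and C6, a carbon of the fused nitrogen rings. Beside C6 lies a fusion carbon, and the ring nitrogen bonded to that carbon holds a further ring. That ring contains O4 and bears a methyl group, a fluorine and a ketone. The neural network potential OrbMol v2 provided both energies and geometries. The drawing leaves several matters open, and each one can be put as a question. Which group lies on the side of O2 at each end? Does C7-N8 stretch at the top, and does N8 stay flat there? Does H8 stay near O4? What else moves along, and what does the climb cost?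

Take the ends first. The side of O2 is held by C6 before the turn and by H8 after the turn. Follow the angles through the motion. The dihedral angle O2-C7-N8-H8 passes from about 155° before the turn to 104° at the transition state and to about 10° after the turn. The torsion angle O2-C7-N8-C6 is about 0° before the turn, -110° at the transition state and about -155° after the turn. At the saddle point both groups on N8 lean away from O2, one on each face of the carbonyl plane. Now look at the bonds and at the nitrogen. C7-N8 measures 1.45 Å in the transition structure, against 1.39 Å before the turn and 1.39 Å after the turn. The total of the bond angles around N8 reads about 350° at the saddle, against 355° before the turn and 358° after the turn. Before the turn C7-O2 is 1.21 Å, at the transition state 1.20 Å, after the turn 1.21 Å. Next comes the hydrogen on its way past the ring oxygen. At the transition state the distance H8···O4 is 2.1 Å; it is 2.2 Å before the turn and 3.1 Å after the turn. The neighbours join in as well. The group joined through C6-N8 turns as well, and the departure from flat about C6-N8 passes from about 60° through about 15° at the transition state to about 30°. A turn about C7-C1 comes with the motion.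

Before the cost, a word on where the energies come from. OrbMol v2 stands in for ωB97M-V in def2-TZVPD. Here is the climb, then. The zero is the first minimum, with gas-phase electronic energy. The turn takes a barrier of 9.7 kcal/mol. A single initial conformer stands behind the barrier. Counted from the start, the final form is 3.8 kcal/mol higher. The final form faces a barrier of 5.9 kcal/mol for the way back. One last limit belongs to this path. Only one of the two ways over the top was computed.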